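The oxazol-2-yl member starts from the ketene `C[C:5](=[O:3])[C:4](c1ncco1)=[C:2]=[O:10]`, with the ring on C4, and the difluoromethyl member from the ketene `C[C:5](=[O:3])[C:4](C(F)F)=[C:2]=[O:10]`, with that group on the same atom. Both meet cyclobutanone, `O=C1CCC1`. The reaction as drawn for the oxazol-2-yl member is `C[C:5](=[O:3])[C:4](c1ncco1)=[C:2]=[O:10].C1C[C:1](=[O:8])C1>>C[C:5]1=[C:4](c2ncco2)[C:2](=[O:10])[O:8][C:1]2(CCC2)[O:3]1`. Two bonds form, O3-C1 and C2-O8. C4 stands outside both, as the neighbour of C2 and of C5. C5-C4 rises to a double bond, while O3-C5, C4-C2 and C1-O8 drop to single bonds.

The forecaster reasoned that the barrier would depend mainly on how electrophilic C2 was and on what the ketene had to give up on the way to the transition state. It expected the difluoromethyl group to draw electrons from C2 by induction and to leave the starting ketene unstabilised, and it expected this to make attack by O8 easier. The oxazol-2-yl ring should conjugate with the ketene and stabilise the starting molecule, and its nitrogen should add a small repulsive contact near the approaching oxygen. The forecaster concluded that the difluoromethyl member would have the lower barrier, and it expected a clear gap, since the group would act through one carbon.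

Barriers are counted from the separated molecules; unless something else is named they are given in electronic energy, in the gas phase, at ωB97M-V/def2-TZVP//B3LYP-D3(BJ)/def2-SVP. The blind forecast that the difluoromethyl member would have the lower barrier holds: the barrier in electronic energy above the separated molecules at ωB97M-V/def2-TZVP//B3LYP-D3(BJ)/def2-SVP in the gas phase for the difluoromethyl member, 2.1 kcal/mol, is lower than that for the oxazol-2-yl member, 3.8 kcal/mol. On the size of the gap, the blind forecast of 2.0 kcal/mol for the gap by which the difluoromethyl member would lie below the other, both barriers taken in electronic energy above the separated molecules at ωB97M-V/def2-TZVP//B3LYP-D3(BJ)/def2-SVP in the gas phase, came out 0.3 kcal/mol too large, which counts as a hit. From one member to the other, the barrier in electronic energy above the separated molecules at ωB97M-V/def2-TZVP//B3LYP-D3(BJ)/def2-SVP in the gas phase of the difluoromethyl member lies 1.7 kcal/mol below that of the oxazol-2-yl member.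

C2 is bonded to C4. The question then goes to C2-O8, the bond closing at that carbon. C2-O8 at the transition state of the oxazol-2-yl member, 1.98 Å, is shorter than that bond at the transition state of the difluoromethyl member, 2.03 Å. O3 sits on C5, the other neighbour of C4, and O3-C1 is the other new bond. O3-C1 at the transition state of the oxazol-2-yl member, 2.33 Å, is shorter than that bond at the transition state of the difluoromethyl member, 2.41 Å. The bond orders are of Wiberg's kind, in the IAO basis, at B3LYP-D3(BJ)/def2-SVP. At the transition state of the oxazol-2-yl member, C2-O8 is further along than O3-C1, and at the transition state of the difluoromethyl member, O3-C1 is less advanced than C2-O8. The mean share of their change in bond order that the two forming bonds have made at the transition state of the oxazol-2-yl member, 19%, and that at the transition state of the difluoromethyl member, 15%, are about the same, and the transition state is early in both members. How evenly do the two new bonds change? The synchronicity at the transition state of the difluoromethyl member, 0.43, is smaller than that at the transition state of the oxazol-2-yl member, 0.51.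

The oxazol-2-yl member ends in `C[C:5]1=[C:4](c2ncco2)[C:2](=[O:10])[O:8][C:1]2(CCC2)[O:3]1`, the difluoromethyl member in `C[C:5]1=[C:4](C(F)F)[C:2](=[O:10])[O:8][C:1]2(CCC2)[O:3]1`. The reaction energy in electronic energy between the separate, relaxed molecules of the two sides at ωB97M-V/def2-TZVP//B3LYP-D3(BJ)/def2-SVP in the gas phase for the difluoromethyl member, -31.9 kcal/mol, is lower than that for the oxazol-2-yl member, -28.9 kcal/mol. Does the O3-C1 distance at the transition state go along with the barrier here? In this pair the lower barrier in electronic energy above the separated molecules at ωB97M-V/def2-TZVP//B3LYP-D3(BJ)/def2-SVP in the gas phase goes with the longer O3-C1 distance at the transition state.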